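`C[CH:7](C)[c:9]1[n:2][o:8][c:6](=O)[o:1]1>>C[CH:7](C)[N:2]=[C:9]=[O:1].O=[C:6]=[O:8]`

`O=[c:6]1[o:8][n:2][c:9]([CH:7]2CC2)[o:1]1>>O=[C:6]=[O:8].C1C[CH:7]1[N:2]=[C:9]=[O:1]`

The two reactions drawn here belong to one class: read from left to right, each is a loss of carbon dioxide from a dioxazolone to an isocyanate (the Lossen type).

Same in the isopropyl member and the cyclopropyl member: the starting molecule is a dioxazolone, a five-membered ring of two carbons, two oxygens and one nitrogen, with a carbonyl oxygen outside the ring. Going round the ring: C9, N2, O8, C6, O1, and back to C9. The bond changes are also the same in both reactions. C7-C9 breaks and C7-N2 forms, moving the substituent from carbon to nitrogen. N2-O8 and C6-O1 break, opening the ring into two fragments. Products: an isocyanate with the chain N2, C9, O1, and carbon dioxide built from C6, O8 and the carbonyl oxygen. The one change is the group on C9, isopropyl or cyclopropyl. Its attachment carbon, C7, is itself a reacting atom: bonded to C9 in the reactant, to N2 in the isocyanate. The isopropyl group has two methyl groups on its attachment carbon; the cyclopropyl group is a three-membered carbon ring.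

The numbers compared are electronic energies in the gas phase; one set of geometries, from B3LYP-D3(BJ)/def2-SVP, serves both levels; either member's barrier starts from the reactant at its lowest located minimum; at 1.0 kcal/mol or less a gap counts as too close to call.

At B3LYP-D3(BJ)/def2-SVP the calculation gives 37.2 kcal/mol for the isopropyl member and 42.0 kcal/mol for the cyclopropyl member; the isopropyl member's is the lower by 4.8 kcal/mol.

At B3LYP-D3(BJ)/def2-TZVP the barrier is 33.7 kcal/mol for the isopropyl member and 38.2 kcal/mol for the cyclopropyl member; the isopropyl member's is the lower by 4.5 kcal/mol.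

Going from B3LYP-D3(BJ)/def2-SVP to B3LYP-D3(BJ)/def2-TZVP, the barrier of the isopropyl member moves by -3.5 kcal/mol, that of the cyclopropyl member by -3.8 kcal/mol; taken as the cyclopropyl member's barrier less the isopropyl member's, the gap is +4.8 kcal/mol at B3LYP-D3(BJ)/def2-SVP and +4.5 kcal/mol at B3LYP-D3(BJ)/def2-TZVP, a move of 0.3 kcal/mol.

Across 269 counted pairs of 190 reactions in this class, by size, the median move is 4.1 kcal/mol for a barrier and 0.1 kcal/mol for a gap, and eight gaps of ten move by 0.3 kcal/mol or less; 63 of the pairs have a gap that is called at B3LYP-D3(BJ)/def2-SVP: at B3LYP-D3(BJ)/def2-TZVP the order is kept in 49 of these, turned round in none and too close to call in 14; this pair is one of those counted.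

Where a further pair of the class comes in, the gap at B3LYP-D3(BJ)/def2-SVP carries over to B3LYP-D3(BJ)/def2-TZVP as it is, within 0.3 kcal/mol in eight cases of ten; a barrier by itself moves by 4.1 kcal/mol in the median, at least twice as far as a gap (0.1 kcal/mol); none of these numbers says how accurate either level is.

Here the gap moves by 0.3 kcal/mol, which is within the allowance of 0.3 kcal/mol; the order of the two holds, with the isopropyl member the lower at B3LYP-D3(BJ)/def2-SVP as at B3LYP-D3(BJ)/def2-TZVP.

How often such an estimate holds was counted on some computed cases of the class; for further cases it may hold less often.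

B3LYP-D3(BJ)/def2-TZVP puts the barriers too low: on the same geometries ωB97M-V/def2-TZVP gives 41.2 kcal/mol for the isopropyl member and 45.1 kcal/mol for the cyclopropyl member.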